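The step is drawn as `C#[C:2][O:8][CH2:7][O:9]C>>[O:8]=[CH2:7].C#[C:2][O:9]C`. A carbon-oxygen bond forms, two carbon-oxygen bonds break and a carbon-oxygen single bond becomes a double bond: this step and the other members of its class, steps that start from one molecule, taken from two public data sets and computed anew, share this pattern of bonds. In the steps of one class the same bonds change and the same ones share an atom; the members have at most 10 non-hydrogen atoms.

O9-C2 has to form, O8-C2 and C7-O9 have to break, and C7-O8 rises to a double bond. The one starting molecule, `C#[C:2][O:8][CH2:7][O:9]C`, is methoxymethyl ethynyl ether, an open chain with no ring as drawn. Its ethynyl group ends in a carbon that carries one hydrogen and is triply bonded to C2. C2 has O8 as its other neighbour. O8 links C2 to the methylene carbon C7, which carries two hydrogens and stands between the two oxygen atoms. O9 links C7 to a methyl group. Four single bonds thus run along the chain from C2 to the methyl carbon, and no atom in the drawing carries a formal charge. At the saddle point, C2, O8, C7 and O9 form a ring of four atoms. One molecule gives two: `[CH2:7]=[O:8]`, formaldehyde, in which C7 bears O8 through a new double bond, and `C#[C:2][O:9]C`, methoxyacetylene, in which C2 bears O9 through the new bond in place of O8.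

In this class one molecule passes through the saddle point; its barriers here are measured from the minimum at the reactant end of the path, at B3LYP-D3(BJ)/def2-SVP, gas phase, on that level's own geometries and harmonic frequencies. Zero-point energy is what a molecule's vibrations keep at absolute zero; a barrier takes in its change from starting point to saddle point. This step's barrier: 69.3 kcal/mol in electronic energy, 66.5 kcal/mol with zero-point energy; the correction is -2.8 kcal/mol. -2.7 kcal/mol is the median correction over 110 of the class's steps, and -3.4 kcal/mol to -1.6 kcal/mol holds four in five of them; the step told here lies inside that range. Taking 2.7 kcal/mol off the electronic barrier of each of these steps gave the one with zero-point energy to within 1.1 kcal/mol in at least four cases in five: the margin to keep. For this step the median correction gives 66.6 kcal/mol, the computed barrier 66.5 kcal/mol: a gap of 0.1 kcal/mol, inside the margin.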